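The question is this: in the cycloaddition of the nitrile ylide `[CH:4]#[N+:7][CH2-:9]` to the terminal alkyne `Clc1ccccc1C[C:8]#[CH:1]`, which of the two orientations has the lower barrier, and how do the two transition states differ?

The answer starts from the drawn structures. In the ylide, C4 carries one hydrogen and is triply bonded to N7, while C9 is a methylene end with two hydrogens and a formal negative charge. N7 stands between them and carries the formal positive charge. In the alkyne, C1 is the terminal carbon and carries one hydrogen. C8 carries the substituent, a methylene group linked to a benzene ring, and that ring bears chlorine on the carbon next to the link. The two ends of the ylide differ, and so do the two ends of the alkyne. Each end of the ylide must find one end of the alkyne, and only two pairings exist.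

Path 2 is drawn as `[CH:4]#[N+:7][CH2-:9].Clc1ccccc1C[C:8]#[CH:1]>>Clc1ccccc1C[C:8]1=[CH:1][CH2:9][N:7]=[CH:4]1`: C4-C8 and C9-C1 form. Path 1 is drawn as `[CH:4]#[N+:7][CH2-:9].Clc1ccccc1C[C:8]#[CH:1]>>Clc1ccccc1C[C:8]1=[CH:1][CH:4]=[N:7][CH2:9]1`: C4-C1 and C9-C8 form. Two bonds form on each path. Each product holds a five-membered ring with one nitrogen in it, and each keeps the chlorobenzyl group on that ring.

The forecaster reasoned that the occupied orbital of the ylide would be concentrated on C9, a premise that is probably mistaken, as in a simple nitrile ylide that orbital is usually held to be larger on the nitrile carbon, C4. The forecaster thought that the empty orbital of the alkyne would be larger on C1 than on C8. The forecaster reasoned that the best overlap would therefore pair C9 with C1. The forecaster judged that the substituent on C8 would sit more easily beside the slender C4 than beside C9 with its two hydrogens. The forecaster expected that path 2 would have the lower barrier, and that the two barriers would stand clearly apart.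

For the energies, unless the sentence names something else, read every energy as electronic energy at ωB97M-V/def2-TZVP on geometries from B3LYP-D3(BJ)/def2-SVP in the gas phase and every barrier as measured from the separated molecules. On the order of the two paths, the blind forecast that path 2 would have the lower barrier holds: the barrier in electronic energy above the separated molecules at ωB97M-V/def2-TZVP//B3LYP-D3(BJ)/def2-SVP in the gas phase on path 2, 8.2 kcal/mol, is lower than that on path 1, 10.0 kcal/mol. The blind forecast of 3.0 kcal/mol for the gap by which path 2 would lie below the other, both barriers taken in electronic energy above the separated molecules at ωB97M-V/def2-TZVP//B3LYP-D3(BJ)/def2-SVP in the gas phase, came out 1.2 kcal/mol too large, which counts as a hit.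

The two saddle points come next. By bond order is meant the Wiberg bond order in the IAO basis, by charge the IAO charge, at B3LYP-D3(BJ)/def2-SVP. Path 2 has lengths of 2.44 Å for C4-C8 and 2.45 Å for C9-C1 at the transition state of path 2. As for progress along the two new bonds, at the transition state of path 2, C9-C1 and C4-C8 are about equally far along. Path 1 has lengths of 2.41 Å for C4-C1 and 2.49 Å for C9-C8 at the transition state of path 1. On progress, C9-C8 and C4-C1 are about equally far along at the transition state of path 1. The transition state is early in both paths.

With both saddle points described, the energies can be set beside each other once more. Path 2 is favoured over path 1, of the paths computed, and the barrier in electronic energy above the separated molecules at ωB97M-V/def2-TZVP//B3LYP-D3(BJ)/def2-SVP in the gas phase of path 2 lies 1.8 kcal/mol below that of path 1.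

What sets the two saddle points apart? Start with the distances. Within each path, C4-C8 at the transition state of path 2, 2.44 Å, and C9-C1, 2.45 Å, are about the same, while C9-C8 at the transition state of path 1, 2.49 Å, is longer than C4-C1, 2.41 Å. Next come the former alkyne carbons. One saddle point carries -0.27 e on C1 at the transition state of path 2 and -0.04 e on C8. The other carries -0.23 e on C1 at the transition state of path 1 and -0.08 e on C8. Turning to the ends of the ylide, the two paths are about the same in the charge on C4 and the charge on C9, all at the transition state.

The products are the remaining question, and they are isomers of one formula. The reaction energy in electronic energy between the separate, relaxed molecules of the two sides at ωB97M-V/def2-TZVP//B3LYP-D3(BJ)/def2-SVP in the gas phase on path 1, -95.4 kcal/mol, and that on path 2, -95.4 kcal/mol, are about the same. Finally, for the method that supplied the geometries, the barrier in electronic energy above the separated molecules at B3LYP-D3(BJ)/def2-SVP in the gas phase on path 1, 6.7 kcal/mol, and that on path 2, 5.9 kcal/mol, are about the same.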